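Which bonds have to be made and broken in `C[C:1](=[O:7])[C:8](c1ccccn1)=[C:2]=[O:3].CO[C:9]#[CH:10]>>CO[c:9]1[o:7][c:1](C)[c:8](-c2ccccn2)[c:2](=[O:3])[cH:10]1`?

As drawn, from left to right, this step is a [4+2] cycloaddition of an alpha-oxoketene with an alkyne to a 4H-pyran-4-one.

Two bonds have to be made, O7-C9 and C2-C10. Every atom stays attached to the molecule it came in with: what has to give way are the multiple bonds O7-C1, C8-C2 and C9-C10, and each of these keeps its two atoms joined.

Now look at where those atoms sit. One reactant, `C[C:1](=[O:7])[C:8](c1ccccn1)=[C:2]=[O:3]`, is built around C8, a carbon with three neighbours. C8 is double-bonded to C2, and C2 is double-bonded to O3: that is the ketene unit. C8 also carries a pyridine ring, joined through the ring carbon next to the ring nitrogen, and C1, the carbonyl carbon of an acetyl group. O7 is the oxygen of that carbonyl, and C1 bears a methyl group. The other reactant, `CO[C:9]#[CH:10]`, is a terminal alkyne: C9 and C10 share a triple bond, C9 carries a methoxy group and C10 carries a hydrogen.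

Take the changes one at a time. O7-C9 forms between the acetyl oxygen and the alkyne carbon with the methoxy group. C2-C10 forms between the central ketene carbon and the alkyne carbon with the hydrogen. O7-C1 drops to a single bond, and C1-C8 rises to a double bond. C8-C2 drops to a single bond, and C9-C10 drops to a double bond. The new ring has six members, O7, C1, C8, C2, C10 and C9, and C2 now bears O3 as a ring carbonyl oxygen.

The geometries come from B3LYP-D3(BJ)/def2-SVP; the barriers, electronic energies in the gas phase, count from the separated molecules. At B3LYP-D3(BJ)/def2-SVP this step's barrier is 8.5 kcal/mol, at ωB97M-V/def2-TZVP 14.1 kcal/mol: a move by +5.6 kcal/mol. The class's own record, 127 steps computed alike: a median move of +7.4 kcal/mol, eight of ten from +6.1 kcal/mol to +8.2 kcal/mol: this step lies under the lower end of that span. In eight of ten or more of these steps the class's median, added to the barrier at B3LYP-D3(BJ)/def2-SVP, gave the barrier at ωB97M-V/def2-TZVP to within 1.3 kcal/mol: on a next step of the class computed alike allow for that much. For this step the sum did not come within the allowance: 15.9 kcal/mol, 1.8 kcal/mol from its barrier at ωB97M-V/def2-TZVP; taken as it is, the barrier at B3LYP-D3(BJ)/def2-SVP misses that at ωB97M-V/def2-TZVP by 5.6 kcal/mol; this step is itself among the 127 steps counted.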